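Notes for later, one step only. Start at the reactant end, with every bond as drawn in `CCOC(=O)/[CH:4]=[CH:3]/[CH2:2][O:5][C:1](=[S:7])SC`. Walk along the chain from the sulfur: S7 is double-bonded to C1; C1 also carries O5 and a methylthio group; O5 is bonded to C2, a methylene carbon; C2 is bonded to C3; C3 is double-bonded to C4; and C4 carries the ethyl ester group. That makes a chain of six atoms, S7 through C4, and its two ends are the atoms that meet.

The labelled step is `CCOC(=O)/[CH:4]=[CH:3]/[CH2:2][O:5][C:1](SC)=[S:7]>>CCOC(=O)[C@H:4]([CH:3]=[CH2:2])[S:7][C:1](SC)=[O:5]`. Read the two sides against each other. S7-C4 forms and O5-C2 breaks, and these are the two bonds made and lost outright. Around them the double bonds move: C1-O5 rises to a double bond, S7-C1 drops to a single bond, C2-C3 rises to a double bond, and C3-C4 drops to a single bond. On the right-hand side, C4 holds S7, the ester group and C3, while C2 is now the methylene end of a double bond. C1 has become a carbonyl carbon that still bears the methylthio group.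

The step drawn here, read from left to right, is a [3,3] rearrangement of an O-allylic thiono compound to the S-allylic thiolo compound, drawn as one step.

A note on the numbers: energies are given in electronic energy at B3LYP-D3(BJ)/def2-SVP in the gas phase and a barrier is counted from the minimum at the reactant end of the path, unless something else is named. Also, for reading the bonds, the bond orders are of Wiberg's kind, in the IAO basis.

Along the path, watch S7-C4 and O5-C2: once 2% of the stretch of the path in which the bonds change lies behind, the electronic energy at B3LYP-D3(BJ)/def2-SVP in the gas phase has come to 16.5 kcal/mol above the minimum at the reactant end of the path; S7-C4 measures 2.83 Å (bond order 0.04), O5-C2 measures 1.50 Å (0.83).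

Where does the transition state lie? The transition state is reached at 33% of the stretch of the path in which the bonds change. Look at S7-C4 and O5-C2 again: once 33% of the stretch of the path in which the bonds change lies behind, the electronic energy at B3LYP-D3(BJ)/def2-SVP in the gas phase has come to 25.9 kcal/mol above the minimum at the reactant end of the path; S7-C4 measures 2.64 Å (bond order 0.26), O5-C2 measures 1.96 Å (0.38). The atoms S7, C1, O5, C2, C3 and C4 form the ring at this saddle point, a ring of six atoms in a boat.

The crest of this step comes out as a 25.9 kcal/mol barrier in electronic energy above the minimum at the reactant end of the path at B3LYP-D3(BJ)/def2-SVP in the gas phase. Right beside it goes a 32.5 kcal/mol barrier in electronic energy above the minimum at the reactant end of the path at ωB97M-V/def2-TZVP//B3LYP-D3(BJ)/def2-SVP in the gas phase.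

Do S7-C4 and O5-C2 change together, or one after the other? Along the path S7-C4 lags behind O5-C2. Where does each bond reach the midpoint of its change? O5-C2 has made half of its change by 29% of the stretch of the path in which the bonds change, and S7-C4 has made half of its change by 52% of that stretch. At the transition state, O5-C2 is further along than S7-C4.

Is the saddle point early, central or late? Early or late is judged here by the bond orders: on average the two forming and breaking bonds have come 42% of their way at the transition state (early under 40%, late over 60%), which makes it central; the place on the way, in per cent of the stretch, is a second measure. The path runs in one stage.

At 33% of the stretch of the path in which the bonds change, the path is not yet at its end: the energy there lies 32.0 kcal/mol above the minimum at the product end of the path. The step carries a reaction energy that comes to -6.1 kcal/mol in electronic energy between the minima at the two ends of the path at B3LYP-D3(BJ)/def2-SVP in the gas phase.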